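Notes to self on the rearrangement `CC(C)(C)O[C:7]([CH2:3][CH2:4][CH:5]=[CH2:1])=[CH2:6]>>CC(C)(C)O[C:7](=[CH2:3])[CH2:6][CH2:1][CH:5]=[CH2:4]`. Start with what the drawing shows. The reacting atoms are six carbons: C1, C5, C4, C3, C7 and C6. C7 carries the tert-butoxy group through its oxygen, and it is the only reacting carbon with a substituent other than hydrogen. C1 and C6 are terminal methylene ends of the two double bonds. C3 and C4 are the two saturated methylene carbons in the middle of the chain. C5 is the inner carbon of the unsubstituted double bond.

The bonds as drawn: C1-C6 forms and C4-C3 breaks. C5-C4 rises to a double bond, and C3-C7 rises to a double bond. C1-C5 drops to a single bond, and C7-C6 drops to a single bond. Written without labels, reactant `C=CCCC(=C)OC(C)(C)C` and product `C=CCCC(=C)OC(C)(C)C` are the same compound. At the transition state the reacting atoms form a ring of six atoms, in the chair shape.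

What would one expect from the structures alone? The forecaster reasoned that a reaction giving back its own starting compound should have a mirror-symmetric energy profile. The forecaster concluded that the transition state would therefore be central. It reasoned that neither of the two sigma bonds could lead, so that they would change together. The forecaster expected no intermediate and no shoulder, that is a path in one stage. For the barrier, the forecaster thought that the oxygen on C7 would stabilise the allyl-like parts of the transition state, and it expected the barrier to come out somewhat under that of the unsubstituted diene.

Now the computed path, from the reactant end. Two conventions to fix beforehand: bond orders are Wiberg bond orders in the IAO basis, and energies are given in electronic energy at B3LYP-D3(BJ)/def2-SVP in the gas phase, unless something else is named, and a barrier is counted from the minimum at the reactant end of the path.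

Look at the two methylene ends C1 and C6 and at the central sigma bond where the stretch opens: at 4% of the stretch of the path in which the bonds change the electronic energy at B3LYP-D3(BJ)/def2-SVP in the gas phase is 14.2 kcal/mol above the minimum at the reactant end of the path, with C1-C6 at 2.53 Å (bond order 0.07), C4-C3 at 1.59 Å (0.94).

What does the top of the climb cost? The calculation gives a barrier in electronic energy above the minimum at the reactant end of the path at B3LYP-D3(BJ)/def2-SVP in the gas phase that comes to 35.3 kcal/mol. On the same geometry, the second method yields a barrier in electronic energy above the minimum at the reactant end of the path at ωB97M-V/def2-TZVP//B3LYP-D3(BJ)/def2-SVP in the gas phase that comes to 39.9 kcal/mol. On the height: the blind forecast of 30.0 kcal/mol for the barrier in electronic energy above the minimum at the reactant end of the path at B3LYP-D3(BJ)/def2-SVP in the gas phase was 5.3 kcal/mol too low.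

Where on the path does the saddle point sit? The blind forecast that the transition state would be central holds: judged by how far the bond changes have come, the transition state is central.

How many stages are there? The forecast that the path would run in one stage holds: the path has a single stage.

As for the sequence of the two sigma bonds, the forecast that the two bonds would change together along the path is left without a verdict here.

Finally the product end, with the same two atom pairs to check: at 96% of the stretch of the path in which the bonds change the electronic energy at B3LYP-D3(BJ)/def2-SVP in the gas phase is 15.1 kcal/mol above the minimum at the reactant end of the path, with C1-C6 at 1.59 Å (bond order 0.94), C4-C3 at 2.55 Å (0.07).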